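Going across `CN(C)[C:8]([N-:7][N+:2]#[C:9]C)=[O:3]>>CN(C)[c:8]1[n:7][n:2][c:9](C)[o:3]1`, the bond that has to be made is C9-O3, and the bonds that have to give up part of their order are C9-N2 and C8-O3, with N7-C8 taking up a double bond.

The step drawn here, read from left to right, is a ring closure of an N-acyl nitrile imine to a 1,3,4-oxadiazole.

The reactant `C[C:9]#[N+:2][N-:7][C:8](=[O:3])N(C)C` is an open chain whose reacting atoms run C9, N2, N7, C8, O3, in that order. C9 stands at one end of the chain, carries a methyl group and is drawn with a triple bond to N2. N2 bears a formal positive charge. Its neighbour N7 bears a formal negative charge and is joined to C8 by a single bond. C8 is a carbonyl carbon: it holds O3 through a double bond and also carries a dimethylamino group. O3 stands at the other end of the chain and is bonded to C8 alone. The two formal charges sit on neighbouring nitrogens, and the molecule as a whole is neutral.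

This is a step of one molecule. Joining the two ends of the chain adds no atom and removes none, and no hydrogen moves. The product `C[c:9]1[n:2][n:7][c:8](N(C)C)[o:3]1` is an isomer of the reactant, with a new five-membered ring of O3, C9, N2, N7 and C8, closed by the new C9-O3 bond. Written with alternating bonds, the ring has C9-N2 as a double bond, N7-C8 rises to a double bond and C8-O3 drops to a single bond. C9 still bears the methyl group, C8 bears the dimethylamino group, O3 links the two carbons, and both nitrogens are neutral.

Gas phase, electronic energies, barriers from the reactant at its lowest located minimum; the geometries come from B3LYP-D3(BJ)/def2-SVP.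

This step's barrier reads 10.3 kcal/mol at M06-2X/def2-TZVP and 6.6 kcal/mol at ωB97M-V/def2-TZVP, a move by -3.7 kcal/mol.

Over 44 steps of the class, computed alike, that change has a median of -3.3 kcal/mol; its middle eight tenths run from -3.6 kcal/mol to -3.2 kcal/mol: this step lies under the lower end of that span.

In eight of ten or more of these steps the class's median, added to the barrier at M06-2X/def2-TZVP, gave the barrier at ωB97M-V/def2-TZVP to within 0.3 kcal/mol: on a next step of the class computed alike allow for that much.

For this step the sum is 7.0 kcal/mol and the barrier at ωB97M-V/def2-TZVP 6.6 kcal/mol: 0.4 kcal/mol apart, outside the allowance.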